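`N#CC[C:8](CC#N)=[S+:2][O-:6].C[C:5]#[C:1]c1ncco1`

Start with what is drawn. In `N#CC[C:8](CC#N)=[S+:2][O-:6]`, two cyanomethyl groups sit on C8, and C8 is double-bonded to the sulfur S2, which carries the oxygen O6. The alkyne has a methyl group on C5. On C1 it has an oxazol-2-yl group in `C[C:5]#[C:1]c1ncco1` and a trifluoromethyl group in `C[C:5]#[C:1]C(F)(F)F`. That group on C1 is the one change in the pair, and it stands directly on an atom that gains a bond. The new bonds are C8-C5 and O6-C1, C8-S2 drops to a single bond, and C5-C1 drops from a triple to a double bond. Together with C5, C1, O6 and S2, the carbon C8 ends up in a ring of five atoms, drawn for the oxazol-2-yl case as `CC1=C(c2ncco2)OSC1(CC#N)CC#N`.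

From the structures, the forecaster reasoned that charge would gather on C1 during the reaction. It thought the trifluoromethyl group would act only inductively, through sigma bonds. It argued that the oxazol-2-yl group would spread charge by conjugation through its ring nitrogen. Such conjugation should be worth more than a purely inductive pull, the forecaster concluded. The oxazol-2-yl member was thought to have the lower barrier, and the forecaster guessed a size for the gap.

Unless something else is named, an energy here is an electronic energy at ωB97M-V/def2-TZVP on geometries from B3LYP-D3(BJ)/def2-SVP in the gas phase, and a barrier is counted from the complex of the two partners. On the order of the two members, the blind forecast that the oxazol-2-yl member would have the lower barrier does not hold: the barrier in electronic energy above the complex of the two partners at ωB97M-V/def2-TZVP//B3LYP-D3(BJ)/def2-SVP in the gas phase for the oxazol-2-yl member, 33.3 kcal/mol, is higher than that for the trifluoromethyl member, 28.9 kcal/mol. The blind forecast of 3.0 kcal/mol for the gap by which the oxazol-2-yl member would lie below the other, both barriers taken in electronic energy above the complex of the two partners at ωB97M-V/def2-TZVP//B3LYP-D3(BJ)/def2-SVP in the gas phase, came out 7.4 kcal/mol too large. Going from one member to the other, the barrier in electronic energy above the complex of the two partners at ωB97M-V/def2-TZVP//B3LYP-D3(BJ)/def2-SVP in the gas phase of the oxazol-2-yl member lies 4.4 kcal/mol above that of the trifluoromethyl member.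

Now for the two transition states, where the charges are IAO charges and the bond orders are of Wiberg's kind, in the IAO basis, at B3LYP-D3(BJ)/def2-SVP. The changed group stands on C1. The next bond to ask about is O6-C1. In the optimised structures, O6-C1 at the transition state of the oxazol-2-yl member, 2.43 Å, is longer than that bond at the transition state of the trifluoromethyl member, 2.09 Å. The other forming bond is C8-C5. For this one, C8-C5 at the transition state of the trifluoromethyl member, 2.34 Å, is longer than that bond at the transition state of the oxazol-2-yl member, 2.10 Å. Within the oxazol-2-yl member, C8-C5 is further along than O6-C1 at the transition state of the oxazol-2-yl member. The transition state is early in both members.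

The atoms at the O6-C1 end of the ring can be compared too. There, the charge on O6 at the transition state of the oxazol-2-yl member, -0.72 e, is more negative than that at the transition state of the trifluoromethyl member, -0.66 e, and the charge on C1 at the transition state of the oxazol-2-yl member, 0.00 e, is more positive than that at the transition state of the trifluoromethyl member, -0.05 e. At the other end of the ring, the two members are about the same in the charge on C8 and the charge on C5, all at the transition state. Once the ring is closed, the reaction energy in electronic energy between the minima at the two ends of the path at ωB97M-V/def2-TZVP//B3LYP-D3(BJ)/def2-SVP in the gas phase for the oxazol-2-yl member, -42.5 kcal/mol, is higher than that for the trifluoromethyl member, -44.8 kcal/mol.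

Which way does the C8-C5 distance go with the barrier in this pair?

In this pair the lower barrier in electronic energy above the complex of the two partners at ωB97M-V/def2-TZVP//B3LYP-D3(BJ)/def2-SVP in the gas phase goes with the longer C8-C5 distance at the transition state.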